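Which bonds have to be made and broken in `O=[CH:1][CH2:9]O.C[C:6](O)=[O:3]>>C[C@@:6](O)([O:3][CH:1]=O)[CH2:9]O`?

Two bonds have to be made, C9-C6 and C1-O3, one has to be broken, C9-C1, and C6-O3 drops to a single bond. Sorted by what happens to the bonds, this step stands with steps that start from two molecules, from a public data set, recomputed alike, in which likewise a carbon-carbon bond forms, a carbon-oxygen bond forms, a carbon-carbon bond breaks and a carbon-oxygen double bond becomes a single bond. The sorting looks at the changing bonds and at which of them share an atom, at nothing beyond in the molecules; the members hold up to 10 non-hydrogen atoms.

Glycolaldehyde supplies the two carbons of the broken bond: C1 is its aldehyde carbon, with a doubly bonded oxygen and a hydrogen, and C9 is a methylene carbon that bears a hydroxyl group. Acetic acid supplies C6, its carboxyl carbon, which carries a methyl group and a hydroxyl group, and O3, the oxygen doubly bonded to C6. At the saddle point the reacting atoms C9, C6, O3 and C1 form a ring of four atoms. Glycolaldehyde is cut in two in this step, with C9 ending on C6 and C1 ending on O3. New in the product is a saturated C6 with four different groups on it: the methyl group, the hydroxyl group, a hydroxymethyl group attached through C9, and O3. O3 now links C6 to C1, and C1 is a formyl carbon, which makes the product a formate ester at O3.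

Both barriers are electronic energies in the gas phase, counted from the separated molecules, on geometries from B3LYP-D3(BJ)/def2-SVP. At B3LYP-D3(BJ)/def2-SVP this step's barrier is 70.2 kcal/mol, at ωB97M-V/def2-TZVP 76.0 kcal/mol: a move by +5.8 kcal/mol. Its class, 73 steps computed alike, has a median of +3.8 kcal/mol for that change, with eight of ten from +2.1 kcal/mol to +5.8 kcal/mol: this step lies at the upper edge of that span. What carries over to a next step computed alike is the barrier at B3LYP-D3(BJ)/def2-SVP plus the class's median, with an allowance of 2.0 kcal/mol, as an estimate of the barrier at ωB97M-V/def2-TZVP: in the class itself that held for eight of ten or more of the steps. Taken as it is, this step's barrier at B3LYP-D3(BJ)/def2-SVP misses the one at ωB97M-V/def2-TZVP by 5.8 kcal/mol; adding the median gives 74.0 kcal/mol and leaves 2.0 kcal/mol: within the allowance. The 73 steps counted include this step.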